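In `c1ccc(C[S:5][O:9][CH2:4][C:1]#[CH:6])cc1>>c1ccc(C[S@:5]([CH:6]=[C:1]=[CH2:4])=[O:9])cc1`, a benzyl group sits on the sulfur S5 and a propargyl group sits on the oxygen O9, and S5 and O9 are joined by a single bond. As drawn, from left to right, this step is a [2,3]-sigmatropic rearrangement of a propargylic sulfenate to an allenyl sulfoxide.

Start with the left side, `[CH:6]#[C:1][CH2:4][O:9][S:5]Cc1ccccc1`. The benzyl group is attached to S5 through its methylene carbon, and that attachment and the phenyl ring are the same on both sides of the arrow. O9 carries C4, a methylene carbon with two hydrogens. C4 is attached to C1, the inner carbon of the triple bond, which bears no hydrogen. C6, the outer carbon of that triple bond, ends the chain and bears one hydrogen. S5 and O9 each have two single bonds, and no atom carries a formal charge as drawn. Reading along the connected atoms gives a chain of five: S5, O9, C4, C1 and C6, with S5 at one end and C6 at the other.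

The two ends of that chain are the atoms that become bonded: C6-S5 forms. At the other side of the oxygen, C4-O9 breaks, which leaves O9 bound to sulfur alone. O9-S5 rises to a double bond, C1-C4 rises to a double bond, and C6-C1 drops from a triple to a double bond. At the saddle point, these reacting atoms form a ring of five atoms. What is new in `[CH2:4]=[C:1]=[CH:6][S@:5](=[O:9])Cc1ccccc1` is the allenyl group on sulfur, attached through C6, with C1 as its central carbon and C4 as its methylene end. S5 now bears three different groups, the oxygen, the benzyl group and the allenyl group, and is drawn with a defined configuration.

Both barriers count from the reactant at its lowest located minimum, at B3LYP-D3(BJ)/def2-SVP in the gas phase, with geometries and harmonic frequencies of that level; in this class one molecule passes through the saddle point. The energy that vibrations keep at absolute zero, the zero-point energy, differs between starting point and saddle point: that difference is added. In electronic energy 21.4 kcal/mol, with zero-point energy 20.0 kcal/mol: this reaction's correction comes to -1.4 kcal/mol. 66 reactions counted for the class: a median correction of -1.5 kcal/mol, four in five between -1.8 kcal/mol and -1.3 kcal/mol. What to try on a further reaction of the class: take off 1.5 kcal/mol, allow a margin of 0.3 kcal/mol; at least four cases in five stayed inside that. Here: 19.9 kcal/mol with the median correction, 20.0 kcal/mol by the calculation: 0.1 kcal/mol apart, inside the margin.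

How often such an estimate holds was counted on some computed cases of the class; for further cases it may hold less often.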